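`N#CC[N:4]=[N+:2]=[N-:9].CC(=O)O[CH:3]=[C:1](C)C`

Which bonds have to be made and broken between N4, N9, C1 and C3 in `N#CC[N:4]=[N+:2]=[N-:9].CC(=O)O[CH:3]=[C:1](C)C>>CC(=O)O[C@@H:3]1[N:9]=[N:2][N:4](CC#N)[C:1]1(C)C`? As drawn, from left to right, this step is a 1,3-dipolar cycloaddition of an azide to an alkene.

What changes between the labelled atoms? Two bonds form, N4-C1 and N9-C3. N4-N2 drops to a single bond, and C1-C3 drops to a single bond. No pair of bonded atoms comes apart, and no atom leaves.

What are the two molecules on the left? The first is an organic azide, a chain of three nitrogens running N4, N2, N9. N2 bears a formal plus charge and N9 a formal minus charge. N4 carries a cyanomethyl group, a methylene joined to a cyano group. The second is an alkene with C3 and C1 as its two carbons. C3 bears one hydrogen and the oxygen of an acetate ester, while C1 bears two methyl groups.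

What stands on the right? The product is one molecule with a five-membered ring holding three nitrogens and two carbons. Going round it, C3 is joined to N9, N9 to N2, N2 to N4, N4 to C1, and C1 back to C3. It carries no formal charges. C3 is a stereocentre, drawn as a single configuration.

By reaction energy is meant the difference between the separate, relaxed molecules of the two sides; the energies are electronic, in the gas phase; one set of geometries, optimised at B3LYP-D3(BJ)/def2-SVP, serves both levels. This step's reaction energy is -20.0 kcal/mol at B3LYP/def2-SVP and -29.9 kcal/mol at B3LYP-D3(BJ)/def2-SVP; that is a shift of -9.9 kcal/mol. Among the 636 steps counted for this class, the shift has its median at -7.5 kcal/mol; -9.2 kcal/mol to -6.0 kcal/mol holds eight of ten; this step is among those counted and lies under that span. With a further step of this class in hand, its reaction energy at B3LYP/def2-SVP less 7.5 kcal/mol stands for the one at B3LYP-D3(BJ)/def2-SVP, usually to within 1.7 kcal/mol, that span's farthest reach from its median; the margin tells how well the one level can stand in for the other in this class, not how accurate either is. Worked on this step, -20.0 kcal/mol less 7.5 kcal/mol makes -27.5 kcal/mol; the value computed at B3LYP-D3(BJ)/def2-SVP is -29.9 kcal/mol, 2.4 kcal/mol away, outside the margin.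

How often such an estimate holds was counted on some computed cases of the class; for further cases it may hold less often.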